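What happens in the step `C[C:7](=O)[N:5](O)[C:8](N)=[O:2]>>C[C:7](=O)[O:2]/[C:8](N)=[N:5]\O`, how high is its barrier, and what does its class say of a next step? In the reactant, N5 bears a hydroxyl group and two carbonyl carbons: C7, the carbon of an acetyl group, with its methyl group and its own oxygen, and C8, which also bears an amino group and the doubly bonded O2. The class of this step gathers steps that start from one molecule, drawn from two public data sets and recomputed alike, in each of which, as here, a carbon-oxygen bond forms, a carbon-nitrogen bond breaks, a carbon-nitrogen single bond becomes a double bond and a carbon-oxygen double bond becomes a single bond. The sorting looks at the changing bonds and at which of them share an atom, at nothing beyond in the molecule; the members hold up to 10 non-hydrogen atoms. Toward C7, N5 is an amide nitrogen; toward C8, it is a urea nitrogen. In this step the acetyl group changes its place: it leaves N5 and lands on O2, the oxygen of the urea carbonyl. The C7-O2 bond forms and N5-C7 breaks. In the same step, N5-C8 rises to a double bond and C8-O2 drops to a single bond. At the saddle point the reacting atoms C7, N5, C8 and O2 form a ring of four atoms. The product is an acetate ester with O2 as the bridge between C7 and C8: C7 bears its methyl group, its carbonyl oxygen and O2, C8 bears the amino group and O2 and is doubly bonded to N5, and N5 bears the hydroxyl group. Gas phase, electronic energies, barriers from the minimum at the reactant end of the path; the geometries come from B3LYP-D3(BJ)/def2-SVP. The barrier of this step: 64.1 kcal/mol at M06-2X/def2-TZVP; 61.6 kcal/mol at ωB97M-V/def2-TZVP; the move, -2.5 kcal/mol. Its class, 122 steps computed alike, has a median of -2.3 kcal/mol for that change, with eight of ten from -3.6 kcal/mol to -1.6 kcal/mol: this step lies inside that span. For a next step of this class computed alike, add the class's median to its barrier at M06-2X/def2-TZVP and allow 1.3 kcal/mol either way for the barrier at ωB97M-V/def2-TZVP: it held in eight of ten or more of these steps. Taken as it is, this step's barrier at M06-2X/def2-TZVP misses the one at ωB97M-V/def2-TZVP by 2.5 kcal/mol; with the median added the sum reads 61.8 kcal/mol and misses by 0.2 kcal/mol: within the allowance. This step belongs to the 122 steps counted.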